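The question is which bonds change in the step `CC(=O)O/[CH:4]=[CH:2]\[CH2:9][O:3][CH:7]=[CH2:6]>>CC(=O)O[C@@H:4]([CH2:6][CH:7]=[O:3])[CH:2]=[CH2:9]` and how high its barrier is.

An acetoxy group sits on C4, and C4 is joined by a double bond to C2, with the acetoxy group and C9 drawn on the same side of that bond. C2 carries the methylene carbon C9, and C9 is bound to the ether oxygen O3. The other side of O3 carries a vinyl group, with C7 attached to O3 and C6 at the terminal end. The reactant is an allyl vinyl ether, and C4, C2, C9, O3, C7 and C6 are linked in an open chain with a double bond at each end.

On the product side, C4 holds the acetoxy group, C6 and a vinyl group made of C2 and C9. C6 is a methylene carbon next to C7, and C7 with O3 forms an aldehyde group. Reading across the arrow gives the changes. C6-C4 forms and O3-C9 breaks. C7-O3 rises to a double bond, and C9-C2 rises to a double bond. C6-C7 drops to a single bond, and C2-C4 drops to a single bond.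

The two ends of the chain join while its middle opens, and this is a Claisen rearrangement. At the saddle point the reacting atoms form a ring of six atoms, in a boat shape. The acetoxy group keeps its bonds as drawn on both sides, and every hydrogen stays on its carbon. C4 starts as a doubly bonded carbon and ends as a saturated carbon with four different groups: hydrogen, the acetoxy group, C6 and C2. The product is drawn as one enantiomer. What remains is the height of the barrier of this step.

Each number in a solvent rests on single points at the gas-phase geometries, in electronic energy at B3LYP-D3(BJ)/def2-SVP, and is set against the gas phase; the barrier is counted from the minimum at the reactant end of the path; up to 0.5 kcal/mol counts as about the same. For this step the calculation finds a barrier of 32.8 kcal/mol in the gas phase. For acetonitrile, the conductor-like model lowers the barrier by 1.5 kcal/mol; SMD lowers it by 1.7 kcal/mol. For toluene, the conductor-like model lowers the barrier by 0.8 kcal/mol; SMD lowers it by 1.2 kcal/mol. Acetonitrile leaves the barrier 0.7 kcal/mol below where toluene leaves it, both in the conductor-like model. By charge is meant the IAO charge. The labelled atoms are, as drawn, C4, C2, C9, O3, C7 and C6: at them C6-C4 forms, O3-C9 breaks, C7-O3 rises to a double bond, C9-C2 rises to a double bond, C6-C7 drops to a single bond and C2-C4 drops to a single bond. The labelled atoms bear 0.29 e more charge, whatever its sign, at the transition state than at the reactant end of the path. Of every 100 steps computed alike whose labelled atoms bear over 0.10 e more charge, signs aside, at the transition state, acetonitrile in the conductor-like model lowers the barrier in 64, leaves it about the same in 21 and raises it in 15: this step is one of the 64 with the lower barrier; in SMD acetonitrile lowers this step's barrier.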